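`Cl[C:1]1=[CH:5]C[CH:3]=[CH:6]1.c1coc([C:7](c2ccco2)=[S:4])c1`

Two furan rings sit on C7, the carbon of the carbon-sulfur double bond, and a chlorine sits on C1, the ring carbon joined to the reacting carbon C5, in the step `Cl[C:1]1=[CH:5]C[CH:3]=[CH:6]1.c1coc([C:7](c2ccco2)=[S:4])c1>>Cl[C:1]1=[CH:6][C@H:3]2C[C@@H:5]1[C:7](c1ccco1)(c1ccco1)[S:4]2`. One reactant is the chlorinated five-membered carbon ring `Cl[C:1]1=[CH:5]C[CH:3]=[CH:6]1`, with its double bonds at C1-C5 and C3-C6 and a methylene group between C3 and C5. The other reactant is the thiocarbonyl compound `c1coc([C:7](c2ccco2)=[S:4])c1`, in which sulfur S4 is double-bonded to C7. The product side holds one molecule, `Cl[C:1]1=[CH:6][C@H:3]2C[C@@H:5]1[C:7](c1ccco1)(c1ccco1)[S:4]2`. As drawn, from left to right, this step is a hetero-Diels-Alder reaction of a diene with a thiocarbonyl compound.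

The two ends of the diene are C5 and C3, and each carries one hydrogen. C5 is the end beside the chlorine-bearing carbon, and C3 is the end beside C6. Two bonds form: C5-C7 joins the carbon of the thiocarbonyl group to the diene, and C3-S4 joins its sulfur. C7-S4 drops to a single bond. C5-C1 drops to a single bond, C6-C3 drops to a single bond, and C1-C6 rises to a double bond. The new six-membered ring consists of C3, C6, C1, C5, C7 and S4, and the methylene group bridges C3 and C5 across it. Both C3 and C5 are drawn with a defined configuration in the product.

In this class two molecules become one; both reaction energies are taken between the separate, relaxed molecules of the two sides, the reactant side's energy being taken off the product side's; geometries, harmonic frequencies and energies are all computed at B3LYP-D3(BJ)/def2-SVP in the gas phase; for the free energies every species is an ideal gas at 1 atm and 298.15 K; the entropy term is minus the temperature times the change of entropy, product side less reactant side, a plus sign for entropy lost. This step's reaction energy: -18.7 kcal/mol in electronic energy, -0.5 kcal/mol in free energy; the correction is +18.2 kcal/mol. One molecule is left where two moved and turned freely, their lost motion now vibration: the entropy term alone comes to +15.5 kcal/mol; zero-point energy and thermal enthalpy make up the other +2.7 kcal/mol of the correction. Taking every class together, over 30,148 computed steps in which two molecules become one, none larger than 28 non-hydrogen atoms, the corrections have +18.1 kcal/mol as their median, and four in five of them lie from +16.0 kcal/mol to +19.8 kcal/mol; for a step whose class is not counted, that gives the rule by the count of molecules: electronic reaction energy plus 18.1 kcal/mol, margin 2.1 kcal/mol. The margin is too narrow for some kinds of joining, though, whose correction is only about 15 kcal/mol. Counting this class alone, 160 steps give a median correction of +17.9 kcal/mol, four in five between +16.9 kcal/mol and +18.9 kcal/mol; the step told here stands inside that range. The class's own rule puts the reaction energy in free energy of a further step of the class at its electronic reaction energy plus 17.9 kcal/mol, margin 1.0 kcal/mol, which is that range's greatest distance from the median and holds at least four in five of the counted corrections; what the margin covers is the correction's spread, not the error of a reaction energy. On this step, by the count of molecules alone, -18.7 kcal/mol plus 18.1 kcal/mol gives -0.6 kcal/mol, which lies 0.1 kcal/mol from the computed -0.5 kcal/mol: inside the count's margin of 2.1 kcal/mol. The class's rule on this step: -18.7 kcal/mol plus 17.9 kcal/mol gives -0.8 kcal/mol, which lies 0.3 kcal/mol from the computed -0.5 kcal/mol, inside the class's margin of 1.0 kcal/mol; of the two the rule by the count of molecules lands nearer.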